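`C/[N:6]=[C:2](N)/[C:9](C)=[C:8](\C)N`

Start with the open chain. N6 carries a methyl group and is double-bonded to C2, and C2 also carries an amino group. C2 is joined to C9, which carries a methyl group and is double-bonded to C8. C8 carries a methyl group and an amino group of its own. The chain therefore has two double bonds with one single bond between them, with N6 at one end and C8 at the other. The step as drawn is `C/[N:6]=[C:2](N)/[C:9](C)=[C:8](\C)N>>C[N:6]1[C:2](N)=[C:9](C)[C:8]1(C)N`.

Reading one side against the other, C8-N6 forms, and that closes a ring of four atoms: N6, C2, C9 and C8. C9-C8 drops to a single bond, C2-C9 rises to a double bond and C2-N6 drops to a single bond. N6 keeps its methyl group, and C8 becomes a ring carbon that holds both its methyl group and its amino group. At the saddle point, the reacting atoms form a ring of four atoms.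

How high is the barrier to this closure? What separates the ring from the open chain in energy? And how far does each number differ from one level of theory to another?

The saddle point and the minima on both sides were optimised once, at B3LYP-D3(BJ)/def2-SVP. Every other level named below is a single point on those same structures. The level is B3LYP-D3(BJ)/def2-SVP in the gas phase and the energies are given in electronic energy, unless something else is named; a barrier is counted from the minimum at the reactant end of the path.

Take the differences before the barriers. Begin with the level that keeps the same basis set.

Going from B3LYP-D3(BJ)/def2-SVP to B3LYP/def2-SVP//B3LYP-D3(BJ)/def2-SVP, in electronic energy in the gas phase, moves the barrier, counted from the minimum at the reactant end of the path, by 0.2 kcal/mol, which counts as about the same.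

The next level changes both parts of the name, the functional and the basis set.

Going from B3LYP-D3(BJ)/def2-SVP to M06-2X/def2-TZVP//B3LYP-D3(BJ)/def2-SVP, in electronic energy in the gas phase, raises the barrier, counted from the minimum at the reactant end of the path, by 3.0 kcal/mol.

A chemist quoting this step needs the heights themselves, each tied to its level.

Keeping the structures of the saddle point and of the minima on both sides as B3LYP-D3(BJ)/def2-SVP gave them, the barrier in electronic energy above the minimum at the reactant end of the path in the gas phase is 32.9 kcal/mol at B3LYP-D3(BJ)/def2-SVP, 33.1 kcal/mol at B3LYP/def2-SVP, 35.9 kcal/mol at M06-2X/def2-TZVP and 33.9 kcal/mol at ωB97M-V/def2-TZVP.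

That leaves the ring against the open chain, taken in the same order of levels. The calculation gives a reaction energy in electronic energy between the minima at the two ends of the path at B3LYP-D3(BJ)/def2-SVP in the gas phase that comes to 20.0 kcal/mol. Beside it stands a reaction energy in electronic energy between the minima at the two ends of the path at B3LYP/def2-SVP//B3LYP-D3(BJ)/def2-SVP in the gas phase that comes to 20.1 kcal/mol. Then comes a reaction energy in electronic energy between the minima at the two ends of the path at M06-2X/def2-TZVP//B3LYP-D3(BJ)/def2-SVP in the gas phase that comes to 18.7 kcal/mol. The last entry is a reaction energy in electronic energy between the minima at the two ends of the path at ωB97M-V/def2-TZVP//B3LYP-D3(BJ)/def2-SVP in the gas phase that comes to 17.3 kcal/mol.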